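I begin at the reactant end of the path, with the step as drawn: `CCc1ccc[c:7]([O:9][C:5](SC)=[S:6])c1>>CCc1ccc[c:7]([S:6][C:5](SC)=[O:9])c1`. I read the left side atom by atom. There is a benzene ring with an ethyl group on it. Ring carbon C7 carries O9. O9 is joined to C5. C5 is double-bonded to S6, and it also holds a methylsulfanyl group. Now the right side. C7 carries S6. S6 is joined to C5. C5 is double-bonded to O9, and the methylsulfanyl group is still on it. The ethyl group has not moved. The ring atoms other than C7 keep the same neighbours.

The step drawn here, read from left to right, is a 1,3 shift of an aryl group from oxygen to sulfur in O-aryl thiono compounds.

I commit to the bookkeeping. C7-S6 forms. C7-O9 breaks. In the drawing, O9-C5 rises to a double bond. C5-S6 drops to a single bond. C5 itself keeps both neighbours, O9 and S6, on each side of the drawing. The methylsulfanyl sulfur is a second sulfur, and its bonds read the same left and right. So I watch four atoms: C7, O9, C5 and S6.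

To go along the path I fix my terms. What follows is electronic energy at B3LYP-D3(BJ)/def2-SVP in the gas phase, with each barrier counted from the minimum at the reactant end of the path, wherever nothing else is named. By bond order is meant the Wiberg bond order in the IAO basis, by charge the IAO charge.

I look at the pair C7 and S6, and at the pair C7 and O9. 1% into the stretch of the path in which the bonds change, the electronic energy at B3LYP-D3(BJ)/def2-SVP in the gas phase stands at 16.1 kcal/mol above the minimum at the reactant end of the path; C7-S6 is 2.62 Å long (bond order 0.06), C7-O9 is 1.47 Å long (0.89).

C7 is the ring carbon that trades O9 for S6. That trade is what I follow now, up to the top of the path.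

Where does the transition state lie? The transition state lies at 48% of the stretch of the path in which the bonds change.

Is it early, central or late by bond order? At the transition state the two forming and breaking bonds stand, on average, at 53% of their change in bond order; under 40% counts as early and over 60% as late, so it is central; the per cent of the stretch measures something else, the place on the way.

How high is the top? The calculation puts the climb at a barrier of 40.7 kcal/mol at B3LYP-D3(BJ)/def2-SVP in the gas phase, in electronic energy, above the minimum at the reactant end of the path. Beside it I set a barrier of 42.0 kcal/mol at ωB97M-V/def2-TZVP//B3LYP-D3(BJ)/def2-SVP in the gas phase, in electronic energy, above the minimum at the reactant end of the path.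

I step over the top and read C7-S6 and C7-O9 once more. 49% into the stretch of the path in which the bonds change, the electronic energy at B3LYP-D3(BJ)/def2-SVP in the gas phase stands at 40.6 kcal/mol above the minimum at the reactant end of the path; C7-S6 is 2.32 Å long (bond order 0.53), C7-O9 is 1.90 Å long (0.39).

From the point at 49% of that stretch the energy has 53.6 kcal/mol yet to fall to the minimum at the product end of the path. The step has a reaction energy of -13.0 kcal/mol at B3LYP-D3(BJ)/def2-SVP in the gas phase, in electronic energy, between the minima at the two ends of the path.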